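In `O=[C:4]1[CH2:6][CH2:2][N:8]1c1c(F)c(F)c(F)c(F)c1F>>O=[C:4]=[N:8]c1c(F)c(F)c(F)c(F)c1F.[CH2:6]=[CH2:2]`, the bonds to be broken are C6-C4 and C2-N8, and the bonds to be made up to double bonds are C6-C2 and N8-C4. As drawn, from left to right, this step is a [2+2] cycloreversion of a beta-lactam to an alkene and an isocyanate.

On the left stands one molecule, built around a four-membered ring of C4, C6, C2 and N8. C4 is the carbonyl carbon of the lactam: it carries a double-bonded oxygen outside the ring and has C6 and N8 as its ring neighbours. C6 and C2 are plain methylene carbons, each with two hydrogens and nothing else beyond the ring bonds, and they are bonded to each other. C2 closes the ring onto N8. N8 has three bonds to carbon: one to C2, one to C4, and one to a pentafluorophenyl group. That group is a benzene ring with a fluorine on each of its five other carbons, two of them on the carbons next to the one bonded to N8. N8 bears no hydrogen.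

The two bonds that break share no atom: C6-C4 and C2-N8 are opposite edges of the ring. The other two edges are C6-C2 and N8-C4. The carbonyl oxygen and the fluorinated ring are drawn the same on both sides.

On the right stand two molecules. C6-C2 rises to a double bond, giving ethylene. N8-C4 rises to a double bond, and C4 now bears two double bonds, one to oxygen and one to N8, while N8 has the pentafluorophenyl group as its one other substituent.

Counted from the reactant at its lowest located minimum: electronic energies, gas phase, geometries from B3LYP-D3(BJ)/def2-SVP throughout. This step's barrier is 53.7 kcal/mol at B3LYP-D3(BJ)/def2-SVP and 55.6 kcal/mol at ωB97M-V/def2-TZVP: it moves by +1.9 kcal/mol. That move has a median of +2.3 kcal/mol in its class (42 steps computed alike) and runs from +1.7 kcal/mol to +4.7 kcal/mol in eight of ten: this step lies inside that span. The barrier at B3LYP-D3(BJ)/def2-SVP with the class's median added came within 2.4 kcal/mol of the barrier at ωB97M-V/def2-TZVP in eight of ten or more of these steps: allow for as much on a next step of the class. For this step the sum is 56.0 kcal/mol and the barrier at ωB97M-V/def2-TZVP 55.6 kcal/mol: 0.4 kcal/mol apart, within the allowance.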